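Two methyl groups, a carbonyl group and a pyridine ring sit on or next to the reacting atoms of `C[C:6]1(C)[C:5](=O)[CH:9]=[C:4]1c1ccncc1>>C[C:6](C)=[C:4](c1ccncc1)[CH:9]=[C:5]=O`. The step drawn here, read from left to right, is an electrocyclic ring opening of a cyclobutenone to a vinylketene. The reactant is a four-membered carbocycle holding one carbon-carbon double bond and one ketone carbonyl group. Going round the ring from the carbonyl carbon C5, one meets C9, then C4, then C6, and C6 is bonded back to C5. C5 bears the carbonyl oxygen. C9 is the one ring carbon with a hydrogen, and it is double-bonded to C4. C4 bears the pyridine ring, attached through the ring carbon opposite the nitrogen, directly at the end of the double bond. C6 is a saturated carbon bearing the two methyl groups, with C4 and C5 as its other two neighbours. The carbonyl group and the double bond are joined through the C5-C9 single bond. One bond breaks, C5-C6, the ring bond between the carbonyl carbon and the carbon bearing the two methyl groups. C5-C9 rises to a double bond, C4-C6 rises to a double bond, and C9-C4 drops to a single bond. These three changes are changes of order between atoms already bonded in the reactant, and no bond forms between atoms that were unbonded. What is new in the product is an open chain with a ketene unit: C5 now bears the oxygen and C9 through two double bonds, C6 bears its two methyl groups and the double bond to C4, and C4 bears the pyridine ring and a single bond to C9, which retains its hydrogen. Counted from the reactant at its lowest located minimum: electronic energies, gas phase, geometries from B3LYP-D3(BJ)/def2-SVP throughout. This step's barrier reads 29.8 kcal/mol at M06-2X/def2-TZVP and 31.0 kcal/mol at ωB97M-V/def2-TZVP, a move by +1.2 kcal/mol. For that change the class's median is +0.8 kcal/mol over 578 steps computed alike; eight of ten lie between +0.4 kcal/mol and +1.2 kcal/mol; this step lies at the upper edge of that span. The barrier at M06-2X/def2-TZVP with the class's median added came within 0.4 kcal/mol of the barrier at ωB97M-V/def2-TZVP in eight of ten or more of these steps: allow for as much on a next step of the class. For this step the sum is 30.6 kcal/mol and the barrier at ωB97M-V/def2-TZVP 31.0 kcal/mol: 0.4 kcal/mol apart, within the allowance.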